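`C/C(C(=O)N(C)C)=[C:6]1\[CH2:1][C:9](=O)[O:5]1`

C1-C6, C9-O5, C1-C9 and O5-C6 are the bonds to watch in `C/C(C(=O)N(C)C)=[C:6]1\[CH2:1][C:9](=O)[O:5]1>>CC(C(=O)N(C)C)=[C:6]=[O:5].O=[C:9]=[CH2:1]`. The step drawn here, read from left to right, is a [2+2] cycloreversion of a 4-alkylidene beta-lactone to two ketenes. The starting molecule, `C/C(C(=O)N(C)C)=[C:6]1\[CH2:1][C:9](=O)[O:5]1`, has a four-membered ring, and its atoms run C6, C1, C9, O5 round the ring. C1 is a methylene carbon with two hydrogens, set between C6 and C9. C9 is the carbonyl carbon of the lactone and carries its oxygen outside the ring. O5 is the ring oxygen that links C9 to C6. C6 carries the alkylidene part: a double bond out of the ring to a carbon that bears a methyl group and the dimethylamide group. C1-C6 and C9-O5 break, and these two bonds lie opposite each other in the ring. No new pair of atoms is joined. C1-C9 rises to a double bond, giving `[CH2:1]=[C:9]=O`, and O5-C6 rises to a double bond, giving `CC(=[C:6]=[O:5])C(=O)N(C)C`. C9 now bears two double bonds, one to C1 and one to its oxygen. C6 now bears two double bonds, one to O5 and one to the carbon with the methyl and dimethylamide groups. In this class one molecule passes through the saddle point; level, geometries and harmonic frequencies: B3LYP-D3(BJ)/def2-SVP; an ideal gas, 298.15 K, 1 atm; barriers count from the reactant at its lowest located minimum. From electronic to Gibbs free energy a barrier adds three changes: zero-point energy, thermal enthalpy, and entropy times minus the temperature. -3.7 kcal/mol: that is the correction of this step, whose barrier is 47.5 kcal/mol in electronic energy and 43.8 kcal/mol in free energy. The entropy term alone comes to -1.3 kcal/mol: a single molecule keeps its translation and nearly all its rotation on the way to the saddle point. Among 54 steps of this class the correction runs from -3.7 kcal/mol to -2.8 kcal/mol in four cases of five, with -3.2 kcal/mol as its median; the step told here lies at the lower end of that range. For a further step of the class: its electronic barrier less 3.2 kcal/mol, margin 0.5 kcal/mol: enough in at least four of five counted steps. Checked on this step itself: 44.3 kcal/mol from the rule, 43.8 kcal/mol from the calculation, a distance of 0.5 kcal/mol, inside the margin.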